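Start with the drawing, and with the groups at the reacting atoms: `c1coc(C2(c3ccco3)C[C:9](=[O+:3][O-:5])C2)c1>>c1coc(C2(c3ccco3)C[C:9]3(C2)[O:5][O:3]3)c1`. As drawn, from left to right, this step is a closure of a carbonyl oxide to a dioxirane. What sits on C9? You find two methylene groups, and with them C9 belongs to a cyclobutane ring. The fourth carbon of that ring is joined to both methylene groups, and it bears two furan rings, each attached through the carbon next to its ring oxygen. No hydrogen stands on C9. And what do you see at the oxygens? O3 is drawn with a double bond to C9 and a formal positive charge. O5 is terminal: it is bonded to O3 alone and carries a formal negative charge. Which bonds change? O5 has no bond to C9 in the reactant, and the new bond C9-O5 forms in this step. C9-O3 drops to a single bond. What is new in the product? You now have a three-membered ring of C9, O3 and O5, and C9 is the one atom it shares with the cyclobutane ring. Both formal charges are gone, each oxygen bears two single bonds, and C9 bears two oxygens beside its two methylene groups. Geometries from B3LYP-D3(BJ)/def2-SVP; on them electronic energies in the gas phase, barriers from the reactant at its lowest located minimum. This step's barrier reads 19.9 kcal/mol at M06-2X/def2-TZVP and 17.3 kcal/mol at ωB97M-V/def2-TZVP, a move by -2.6 kcal/mol. Eight of ten of the 32 steps of its class computed alike show a move between -2.8 kcal/mol and -2.3 kcal/mol, with a median of -2.5 kcal/mol: this step lies inside that span. For a next step of this class computed alike, add the class's median to its barrier at M06-2X/def2-TZVP and allow 0.3 kcal/mol either way for the barrier at ωB97M-V/def2-TZVP: the sum lay that near in eight of ten or more of the steps counted. This step's own barriers, 19.9 kcal/mol at M06-2X/def2-TZVP and 17.3 kcal/mol at ωB97M-V/def2-TZVP, differ by 2.6 kcal/mol; the sum with the median is 17.4 kcal/mol, 0.1 kcal/mol the distance left: within the allowance. The 32 steps counted do not include this step.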